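Bonds to track, by label, in `C[C@H:1]1[CH2:7][C:5](c2ccncc2)=[N:4]1>>C/[CH:1]=[N:4]\[C:5](c1ccncc1)=[CH2:7]`: C7-C1 has to break, and C7-C5, N4-C1 and C5-N4 each change order.

As drawn, from left to right, this step is a four-electron ring opening of a 1-azetine.

The reactant is one neutral molecule, built on a four-membered ring of three carbons and one nitrogen. Going round the ring: C1, C7, C5, N4, and back to C1. C1 is the stereocentre, drawn with a defined configuration; it carries a methyl group and one hydrogen, and its ring neighbours are C7 and N4. C7 is a methylene with two hydrogens, bonded to C1 and C5. C5 bears no hydrogen: it carries a pyridine ring, attached through the carbon opposite the pyridine nitrogen, and it has a single bond to C7 and the ring's double bond to N4. N4 bears no hydrogen and no substituent; its neighbours are C5 and C1. No formal charges appear anywhere in the drawing. None of the bonds inside the pyridine ring or the methyl group stands among the changes.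

Now the changes, bond by bond. C7-C1, the single bond between the methylene and the stereocentre, breaks. N4-C1 rises to a double bond. C7-C5 rises to a double bond. C5-N4 drops to a single bond. One bond is lost, and no new bond forms between atoms that were unbonded in the reactant.

The product `[CH2:7]=[C:5](/[N:4]=[CH:1]\C)c1ccncc1` is an open chain with C1, N4, C5 and C7 in a row. C1 now bears the methyl group, one hydrogen and a double bond to N4, and it is no longer a stereocentre. C7 is now a terminal methylene on a double bond to C5, which still carries the pyridine ring.

Counted from the reactant at its lowest located minimum; in this class one molecule passes through the saddle point; all at B3LYP-D3(BJ)/def2-SVP, geometries and harmonic frequencies too, as an ideal gas at 298.15 K and 1 atm.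

A Gibbs free energy of activation adds to the electronic barrier the changes in zero-point energy, thermal enthalpy and, times minus the temperature, entropy.

The barrier goes from 38.1 kcal/mol in electronic energy to 36.4 kcal/mol in free energy: by -1.7 kcal/mol.

329 reactions counted for the class: a median correction of -1.6 kcal/mol, four in five between -2.4 kcal/mol and -1.1 kcal/mol; here it lies inside that range.

Among these reactions a correction of -1.6 kcal/mol brought the electronic barrier to the one in free energy, within a margin of 0.8 kcal/mol, in at least four cases in five.

What the median correction gives here, 36.5 kcal/mol, misses the computed 36.4 kcal/mol by 0.1 kcal/mol: inside the margin.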